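`C[C:3](=[O:2])[C:4](c1cccnc1)=[C:8]=[O:7].CO[C:6]#[CH:9]>>CO[c:6]1[o:2][c:3](C)[c:4](-c2cccnc2)[c:8](=[O:7])[cH:9]1`

`COC(OC)[C:4](=[C:8]=[O:7])[C:3](C)=[O:2].CO[C:6]#[CH:9]>>COC(OC)[c:4]1[c:8](=[O:7])[cH:9][c:6](OC)[o:2][c:3]1C`

The two reactions drawn here belong to one class: read from left to right, each is a [4+2] cycloaddition of an alpha-oxoketene with an alkyne to a 4H-pyran-4-one.

A single group on C4 separates the two structures: the 3-pyridyl member carries there a pyridine ring joined through the ring carbon meta to its nitrogen, and the dimethoxymethyl member carries a carbon that bears two methoxy groups and one hydrogen. Everything else in the drawings is shared. In each member C4 lies between the ketene unit and an acetyl group: it is double-bonded to C8, which is double-bonded to O7, and singly bonded to C3, the carbonyl carbon of the acetyl group, whose oxygen is O2. The alkyne partner is the same in both reactions, a terminal alkyne whose triple bond joins C6, bearing a methoxy group, to C9, bearing hydrogen. Two bonds form in each reaction, O2-C6 and C8-C9, and the drawing marks no bond as breaking. Among the bonds that stay, O2-C3 drops to a single bond, C3-C4 rises to a double bond, C4-C8 drops to a single bond, and C6-C9 passes from triple to double. The varied group stands on an atom that takes part in neither new bond, directly next to C8, one end of C8-C9. Each product is a pyranone with six ring atoms. Its ring runs O2, C3, C4, C8, C9, C6 and back to O2, with O7 as the carbonyl oxygen on C8, a methyl group on C3, the methoxy group on C6 and the varied group on C4.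

Gaps of 1.0 kcal/mol or less are left uncalled; electronic energy and the gas phase apply to every barrier here; for either member a barrier is the height above the separated molecules; no structure is optimised anew for either level: the geometries are those of B3LYP-D3(BJ)/def2-SVP.

For the 3-pyridyl member the barrier at M06-2X/def2-TZVP is 12.0 kcal/mol, for the dimethoxymethyl member it is 13.6 kcal/mol; the gap is 1.6 kcal/mol, and the lower barrier is the 3-pyridyl member's.

The 3-pyridyl member comes to a barrier of 11.0 kcal/mol at ωB97M-V/def2-TZVP, the dimethoxymethyl member to one of 13.2 kcal/mol; the gap is 2.2 kcal/mol, and the lower barrier is the 3-pyridyl member's.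

Set against M06-2X/def2-TZVP, ωB97M-V/def2-TZVP moves the 3-pyridyl member's barrier by -1.0 kcal/mol and the dimethoxymethyl member's by -0.4 kcal/mol; taken as the dimethoxymethyl member's barrier less the 3-pyridyl member's, the gap is +1.6 kcal/mol at M06-2X/def2-TZVP and +2.2 kcal/mol at ωB97M-V/def2-TZVP, a move of 0.6 kcal/mol.

Among 333 counted pairs that 229 reactions of the class form, a gap moves by 0.3 kcal/mol in the median where a barrier moves by 0.9 kcal/mol (sizes alone), and by 0.5 kcal/mol or less in eight pairs of ten; among the 231 pairs with a called gap at M06-2X/def2-TZVP the order is the same at ωB97M-V/def2-TZVP for 212, the other way round for none and too close to call for 19; this pair is one of those counted.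

Should a further pair of this class come up, what the gap is at M06-2X/def2-TZVP serves as the estimate at ωB97M-V/def2-TZVP, and eight of ten stay within 0.5 kcal/mol of that; the barriers themselves move at least twice as far: 0.9 kcal/mol in the median against 0.3 kcal/mol; these numbers leave aside how near either level comes to the truth.

The gap of this pair moves by 0.6 kcal/mol, which lies beyond the 0.5 kcal/mol that covers eight cases of ten; the order of the two holds, with the 3-pyridyl member the lower at M06-2X/def2-TZVP as at ωB97M-V/def2-TZVP.

How often such an estimate holds was counted on some computed cases of the class; for further cases it may hold less often.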